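`N#C[C:5]#[N+:2][O-:3].N#C/[CH:6]=[CH:7]/Cl`

Groups on the reacting atoms, straight off the drawing: C5 carries a cyano group, C6 carries a cyano group and a hydrogen, and C7 carries a chlorine and a hydrogen. N2 and O3 carry no groups at all. The first molecule, `N#C[C:5]#[N+:2][O-:3]`, is a nitrile oxide: a chain of C5, N2 and O3, with a triple bond between C5 and N2, a formal plus charge on N2 and a formal minus charge on O3. The second, `N#C/[CH:6]=[CH:7]/Cl`, is an alkene with C6 and C7 as its two double-bonded carbons, and its cyano group and its chlorine stand trans across that double bond. Whole reaction, for reference: `N#C[C:5]#[N+:2][O-:3].N#C/[CH:6]=[CH:7]/Cl>>N#C[C:5]1=[N:2][O:3][C@@H:6](C#N)[C@@H:7]1Cl`.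

The two ends of the chain meet the two alkene carbons. C5-C7 forms and O3-C6 forms, both in the same step; C5-N2 goes from triple to double, and C7-C6 drops to a single bond. The product, `N#C[C:5]1=[N:2][O:3][C@@H:6](C#N)[C@@H:7]1Cl`, is a five-membered ring that runs C5, N2, O3, C6, C7 and back to C5, with its oxygen and nitrogen bonded to each other. It carries no formal charges. Where everything ends up: the cyano group of the nitrile oxide stays on C5, now a ring carbon double-bonded to N2. The alkene's cyano group sits on C6, the ring carbon bonded to O3. The chlorine sits on C7, the ring carbon bonded to C5, so it is next door to the carbon with the other cyano group. C6 and C7 each keep their hydrogen and are stereocentres in the product, and as drawn the cyano group on C6 and the chlorine on C7 are trans on the ring.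

This reaction's class has a card, which rests on 33 reactions of our own computing; each is, as drawn, a 1,3-dipolar cycloaddition of a nitrile oxide to an alkene, and has a path that joins its two ends; all of them pair a nitrile oxide with an (E)-1,2-disubstituted alkene, and vary in the group on the nitrile oxide's carbon and in the (E) group on the beta carbon of the unsaturated nitrile. At ωB97M-V/def2-TZVP//B3LYP-D3(BJ)/def2-SVP in the gas phase, all energies are electronic; a barrier counts from the separated molecules. On the card the middle eight tenths of the barriers run from 10.8 kcal/mol to 21.3 kcal/mol, around a median of 14.0 kcal/mol. The card's test on itself: each member is left out in turn and given the median of the others; the mean absolute error is 4.5 kcal/mol, and 9% of the estimates lie within two kcal/mol. For this reaction the estimate, the median of the other members, is 14.0 kcal/mol. Its calculated barrier is 17.3 kcal/mol. This barrier lies inside the span in which eight of ten of the card's barriers lie. The estimate came out 3.3 kcal/mol too low, a miss smaller than the card's mean error of 4.5 kcal/mol. At the saddle point, C5-C7 measures 2.04 Å to 2.20 Å in eight of ten of the card's reactions, 2.14 Å by the card's estimate and 2.12 Å in the calculation; O3-C6 measures 2.25 Å to 2.45 Å in eight of ten of the card's reactions, 2.31 Å by the card's estimate and 2.33 Å in the calculation. By how far its bonds have changed, this is an early transition state.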